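Groups first, straight off the drawing. The left-hand molecule, `FC(F)(F)[C:9]([CH:1]=[C:10]=[O:6])=[O:4]`, has a trifluoromethyl group on the ketone carbon C9, and C9 is joined through C1, which bears one hydrogen, to the ketene carbon C10. Its partner, `CCC[CH:3]=[O:5]`, is butanal: a propyl chain and a hydrogen on the carbonyl carbon C3, with O5 as the carbonyl oxygen. The right-hand side is `CCC[C@@H:3]1[O:4][C:9](C(F)(F)F)=[CH:1][C:10](=[O:6])[O:5]1`. As drawn, from left to right, this step is a [4+2] cycloaddition of an alpha-oxoketene with a carbonyl compound to a 1,3-dioxin-4-one.

On the oxoketene side the atoms that take part make a chain of four, O4, C9, C1 and C10, with O4 at one end and C10 at the other. On the butanal side there are two, C3 and O5. The ends pair up crosswise: the ketone oxygen O4 meets the aldehyde carbon C3, and the aldehyde oxygen O5 meets the ketene carbon C10. O4-C3 forms, and C10-O5 forms. Those are the two new bonds, and nothing is lost outright. Along the chain the double bonds shift position. O4-C9 drops to a single bond. C9-C1 rises to a double bond. C1-C10 drops to a single bond. In the butanal part, C3-O5 drops to a single bond.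

New in the product is a six-membered ring with two oxygens in it. C3 now bears O4 and O5 beside its hydrogen and the propyl chain, and it is a stereocentre as drawn. C9 keeps the trifluoromethyl group, and C10 now bears O5 beside its carbonyl oxygen O6.

Electronic energies in the gas phase, barriers from the complex of the two partners; both levels on geometries from B3LYP-D3(BJ)/def2-SVP. Counted from the separated molecules this step's barrier at B3LYP-D3(BJ)/def2-SVP is negative, -4.1 kcal/mol: the two first bind to a complex 8.6 kcal/mol below them, and the saddle point still lies below where they started; so the barriers here count from that complex. The depth of the complex is no sharp number here: in a double-zeta basis close partners borrow each other's basis functions, and that lowers both the complex and the transition state by a few kcal/mol against the separated molecules. From B3LYP-D3(BJ)/def2-SVP to B3LYP-D3(BJ)/def2-TZVP this step's barrier goes from 4.5 kcal/mol to 4.8 kcal/mol: by +0.3 kcal/mol. In its class, 248 steps computed alike, the same change comes to +1.7 kcal/mol in the median and to between +0.8 kcal/mol and +2.4 kcal/mol in eight of ten: this step lies under the lower end of that span. For a next step of this class computed alike: add the class's median to the barrier at B3LYP-D3(BJ)/def2-SVP and allow for 0.9 kcal/mol: in eight of ten or more of these steps the sum lay that near the barrier at B3LYP-D3(BJ)/def2-TZVP. This step's own sum, 6.2 kcal/mol, misses its barrier at B3LYP-D3(BJ)/def2-TZVP by 1.4 kcal/mol: more than the allowance; with nothing added the two barriers lie 0.3 kcal/mol apart; this step is itself among the 248 steps counted.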